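`[CH:9]#[N+:7][CH2-:5].CC(C)O[C:6]1=[CH:2]CCC1`

In this case the groups on the reacting carbons can be read straight from the drawing. In the alkene, C6 carries an isopropoxy group, and its doubly bonded neighbour C2 carries one hydrogen; both belong to a five-membered all-carbon ring. The other partner is a chain of three heavy atoms: C9 is a terminal carbon with one hydrogen, triply bonded to N7, which bears a positive formal charge, and C5 is a methylene end with a negative formal charge.

The step as drawn is `[CH:9]#[N+:7][CH2-:5].CC(C)O[C:6]1=[CH:2]CCC1>>CC(C)O[C@@:6]12CCC[C@@H:2]1[CH:9]=[N:7][CH2:5]2`. The step drawn here, read from left to right, is a 1,3-dipolar cycloaddition of a nitrile ylide to an alkene.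

Two bonds form, C9-C2 and C5-C6. The alkene bond C2-C6 drops to a single bond. In the product C9 is doubly bonded to N7, and a new five-membered ring made up of C2, C9, N7, C5 and C6 shares one edge with the original ring. C6 keeps its isopropoxy group, so it ends up bonded to oxygen and to three carbons.

The saddle point and the minima on both sides were optimised at B3LYP-D3(BJ)/def2-SVP, and every other level in this discussion is a single point on those geometries. The discussion stays with this one saddle point and does not rank the levels. Two questions are open. How high is the barrier at each level, and how far does each single point lie from the value at the geometry's own level?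

The level is B3LYP-D3(BJ)/def2-SVP in the gas phase, the energies are given in electronic energy and a barrier is counted from the separated molecules, unless something else is named. For the step as drawn, the calculation finds a 10.6 kcal/mol barrier in electronic energy above the separated molecules at B3LYP-D3(BJ)/def2-SVP in the gas phase. The single points open with a 10.9 kcal/mol barrier in electronic energy above the separated molecules at M06-2X/6-31G(d)//B3LYP-D3(BJ)/def2-SVP in the gas phase. The next basis set in the series brings a 12.2 kcal/mol barrier in electronic energy above the separated molecules at M06-2X/6-311+G(d,p)//B3LYP-D3(BJ)/def2-SVP in the gas phase. The third in that series brings a 14.4 kcal/mol barrier in electronic energy above the separated molecules at M06-2X/def2-TZVP//B3LYP-D3(BJ)/def2-SVP in the gas phase. A different level closes the list, with an 11.6 kcal/mol barrier in electronic energy above the separated molecules at PBE0-D3(BJ)/def2-TZVP//B3LYP-D3(BJ)/def2-SVP in the gas phase.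

Now the reaction energies, taken in the same order of levels. The step from the separated partners to the bicyclic product comes to a -65.1 kcal/mol reaction energy in electronic energy between the separate, relaxed molecules of the two sides at B3LYP-D3(BJ)/def2-SVP in the gas phase. The two single points that open the series give a -75.3 kcal/mol reaction energy in electronic energy between the separate, relaxed molecules of the two sides at M06-2X/6-31G(d)//B3LYP-D3(BJ)/def2-SVP in the gas phase and a -71.3 kcal/mol reaction energy in electronic energy between the separate, relaxed molecules of the two sides at M06-2X/6-311+G(d,p)//B3LYP-D3(BJ)/def2-SVP in the gas phase. The remaining two values are a -68.0 kcal/mol reaction energy in electronic energy between the separate, relaxed molecules of the two sides at M06-2X/def2-TZVP//B3LYP-D3(BJ)/def2-SVP in the gas phase and a -71.1 kcal/mol reaction energy in electronic energy between the separate, relaxed molecules of the two sides at PBE0-D3(BJ)/def2-TZVP//B3LYP-D3(BJ)/def2-SVP in the gas phase.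

What, then, separates each basis set in the series from the geometry's own level? For the opening one, from B3LYP-D3(BJ)/def2-SVP to M06-2X/6-31G(d)//B3LYP-D3(BJ)/def2-SVP the barrier, counted from the separated molecules, moves by 0.3 kcal/mol: the two values count as about the same; both barriers are in electronic energy in the gas phase. For the next, from B3LYP-D3(BJ)/def2-SVP to M06-2X/6-311+G(d,p)//B3LYP-D3(BJ)/def2-SVP the barrier, counted from the separated molecules, rises by 1.6 kcal/mol; both barriers are in electronic energy in the gas phase. For the third, from B3LYP-D3(BJ)/def2-SVP to M06-2X/def2-TZVP//B3LYP-D3(BJ)/def2-SVP the barrier, counted from the separated molecules, rises by 3.8 kcal/mol; both barriers are in electronic energy in the gas phase.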